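Notes on one saddle point at several levels, for later.

Start with the drawing. In `CO[Si:7]OC` the silicon Si7 carries two methoxy groups and nothing else, so it has two bonds as drawn. In `CC(C)[SiH3:2]` Si2 carries an isopropyl group and three hydrogens, one of them named H2. Written out, the step is `CO[Si:7]OC.CC(C)[SiH3:2]>>CO[SiH:7](OC)[SiH2:2]C(C)C`. As drawn, from left to right, this step is an insertion of a silylene into the Si-H bond of a hydrosilane.

Reading across, Si7-Si2 forms, Si7-H2 forms and Si2-H2 breaks, so Si7 ends with four bonds: two to oxygen, one to Si2 and one to the former H2. The isopropyl group and the other two hydrogens stay on Si2, and the methoxy groups stay on Si7.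

The saddle point and the minima on both sides were optimised at B3LYP-D3(BJ)/def2-SVP, and every other level below is a single point on those geometries. How high is the barrier for this step? How far does that number differ from level to level, and what happens to the reaction energy?

Unless something else is named, an energy here is an electronic energy at B3LYP-D3(BJ)/def2-SVP in the gas phase and a barrier is counted from the separated molecules. Begin with the level that found the structures. The calculation gives the step a 24.7 kcal/mol barrier above the separated molecules, in electronic energy at B3LYP-D3(BJ)/def2-SVP in the gas phase. Between the two sides it has a reaction energy of -28.3 kcal/mol between the separate, relaxed molecules of the two sides, in electronic energy at B3LYP-D3(BJ)/def2-SVP in the gas phase.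

What does B3LYP/def2-SVP make of these structures? On those geometries the step comes to a 30.2 kcal/mol barrier above the separated molecules, in electronic energy at B3LYP/def2-SVP//B3LYP-D3(BJ)/def2-SVP in the gas phase. For the two sides it brings a reaction energy of -22.1 kcal/mol between the separate, relaxed molecules of the two sides, in electronic energy at B3LYP/def2-SVP//B3LYP-D3(BJ)/def2-SVP in the gas phase. Going from B3LYP-D3(BJ)/def2-SVP to B3LYP/def2-SVP//B3LYP-D3(BJ)/def2-SVP, in electronic energy in the gas phase, raises the barrier, counted from the separated molecules, by 5.5 kcal/mol.

Now a change of basis set: what about B3LYP-D3(BJ)/def2-TZVP? Here the step has a 23.5 kcal/mol barrier above the separated molecules, in electronic energy at B3LYP-D3(BJ)/def2-TZVP//B3LYP-D3(BJ)/def2-SVP in the gas phase. Next to it stands a reaction energy of -27.3 kcal/mol between the separate, relaxed molecules of the two sides, in electronic energy at B3LYP-D3(BJ)/def2-TZVP//B3LYP-D3(BJ)/def2-SVP in the gas phase. Going from B3LYP-D3(BJ)/def2-SVP to B3LYP-D3(BJ)/def2-TZVP//B3LYP-D3(BJ)/def2-SVP, in electronic energy in the gas phase, lowers the barrier, counted from the separated molecules, by 1.2 kcal/mol.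

On to a different functional, PBE0-D3(BJ)/def2-SVP: how high is the barrier now? On the same geometries the step comes to a 19.0 kcal/mol barrier above the separated molecules, in electronic energy at PBE0-D3(BJ)/def2-SVP//B3LYP-D3(BJ)/def2-SVP in the gas phase. Alongside it stands a reaction energy of -32.8 kcal/mol between the separate, relaxed molecules of the two sides, in electronic energy at PBE0-D3(BJ)/def2-SVP//B3LYP-D3(BJ)/def2-SVP in the gas phase. Going from B3LYP-D3(BJ)/def2-SVP to PBE0-D3(BJ)/def2-SVP//B3LYP-D3(BJ)/def2-SVP, in electronic energy in the gas phase, lowers the barrier, counted from the separated molecules, by 5.7 kcal/mol.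

And M06-2X/def2-TZVP? The step here carries a 23.3 kcal/mol barrier above the separated molecules, in electronic energy at M06-2X/def2-TZVP//B3LYP-D3(BJ)/def2-SVP in the gas phase. With it comes a reaction energy of -27.3 kcal/mol between the separate, relaxed molecules of the two sides, in electronic energy at M06-2X/def2-TZVP//B3LYP-D3(BJ)/def2-SVP in the gas phase. Going from B3LYP-D3(BJ)/def2-SVP to M06-2X/def2-TZVP//B3LYP-D3(BJ)/def2-SVP, in electronic energy in the gas phase, lowers the barrier, counted from the separated molecules, by 1.4 kcal/mol.

That leaves ωB97M-V/def2-TZVP. Here the step shows a 24.0 kcal/mol barrier above the separated molecules, in electronic energy at ωB97M-V/def2-TZVP//B3LYP-D3(BJ)/def2-SVP in the gas phase. Beside that barrier stands a reaction energy of -25.9 kcal/mol between the separate, relaxed molecules of the two sides, in electronic energy at ωB97M-V/def2-TZVP//B3LYP-D3(BJ)/def2-SVP in the gas phase. Going from B3LYP-D3(BJ)/def2-SVP to ωB97M-V/def2-TZVP//B3LYP-D3(BJ)/def2-SVP, in electronic energy in the gas phase, moves the barrier, counted from the separated molecules, by 0.7 kcal/mol: the two values count as about the same.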